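Let us put on the board what the forecaster could see: the two drawn molecules, the list of bonds that change, and the question. It could see no energy, no length and no charge from any calculation. The reaction is `N[C:7](O)=[O:8].C[C:9](C)=[CH2:4]>>C[C:9]1(C)[O:8][C@:7](N)(O)[CH2:4]1`. For the names we use from here on, partner A is `[CH2:4]=[C:9](C)C`, which bears C4 and C9, and partner B is `N[C:7](=[O:8])O`, which bears C7 and O8.

We read the drawing. C9 bears two methyl groups and C4 is a methylene end. C7 bears an amino group and a hydroxyl group beside its double bond to O8. The bond C4-C7 forms, and the bond C9-O8 forms, so a ring of four atoms closes, and that ring holds one oxygen. The double bond C9-C4 drops to a single bond, and C7-O8 drops to a single bond as well.

Now the forecast. The forecaster reasoned that a thermal four-centre addition of this kind would have no easy route in which both bonds move evenly. It expected an uneven transition state with separated charge, and it expected that this would make the climb costly. The forecaster argued that the two methyl groups should make the methylene end the attacking carbon. It expected positive charge to build on the carbon with the methyl groups, and it expected negative charge to gather on the oxygen. The forecaster thought that the amino and hydroxyl groups would push electron density into the carbonyl group, and it expected this to add to the cost. For the geometry, the forecaster expected the new carbon-carbon contact to be the tighter of the two, and it expected the carbon-oxygen contact to be clearly longer. With one bond made to a good degree and the other only starting, the forecaster judged that the transition state would be central.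

We turn to the calculation and begin with the geometry. The four reacting atoms form the ring at the saddle point, and the calculation gives 1.89 Å for C4-C7 and 2.09 Å for C9-O8 at the transition state. To ask how much bonding sits in those contacts we need a convention: the bond orders are of Wiberg's kind, in the IAO basis and the charges are IAO charges. On that footing, the bond order of C4-C7 at the transition state, 0.50, is larger than that of C9-O8, 0.22. For the course of the path, the path has a single stage. The charges can be followed on the alkene carbon with the methyl groups, where the calculation gives a charge of 0.05 e on C9 at the reactant end of the path and a charge of 0.28 e on C9 at the transition state. On the oxygen it gives a charge of -0.53 e on O8 at the reactant end of the path and a charge of -0.66 e on O8 at the transition state.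

Then the energy, and a word on bookkeeping: what follows is electronic energy at B3LYP-D3(BJ)/def2-SVP in the gas phase wherever nothing else is named, with each barrier counted from the complex of the two partners. For the climb the calculation gives a barrier of 63.2 kcal/mol in electronic energy above the complex of the two partners at B3LYP-D3(BJ)/def2-SVP in the gas phase. Across the whole step it gives a reaction energy of 20.1 kcal/mol in electronic energy between the minima at the two ends of the path at B3LYP-D3(BJ)/def2-SVP in the gas phase.

We go through the guesses one at a time. On the carbon-carbon contact, the blind forecast of 2.05 Å for C4-C7 at the transition state came out 0.16 Å too long. On the carbon-oxygen contact, the forecast of 2.45 Å for C9-O8 came out 0.36 Å too long. On the place of the saddle point along the path, the blind forecast that the transition state would be central does not hold: the transition state is early. On the height of the climb, the blind forecast of 45.0 kcal/mol for the barrier in electronic energy above the complex of the two partners at B3LYP-D3(BJ)/def2-SVP in the gas phase came out 18.2 kcal/mol too low.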